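Before any calculation, what can a forecaster see, and what stays out of sight? The structures, the bonds that change, the level and the medium are in view; every number of the calculation stays hidden. The drawing is this: `c1ccc([CH:9]=[N+:7]=[N-:2])cc1.CCOC[C:6]#[CH:5]>>CCOC[C:6]1=[CH:5][N:2]=[N:7][C@@H:9]1c1ccccc1`. The step drawn here, read from left to right, is a 1,3-dipolar cycloaddition of a diazo compound to an alkyne. Partner A is `[N-:2]=[N+:7]=[CH:9]c1ccccc1`, which bears N2, N7 and C9, and partner B is `[CH:5]#[C:6]COCC`, which bears C5 and C6. C9 carries the phenyl ring and is bonded to N7, and N7 is bonded to the terminal N2. N7 bears the formal positive charge and N2 the formal negative one. C5 is the alkyne carbon that carries hydrogen, and C6 carries the ethoxymethyl group. Two bonds form, C9-C6 and N2-C5, and they close a five-membered ring in the product.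

What has to be known first is the height of the barrier. The forecaster reasoned that the phenyl group on C9 would delocalize the negative charge of the dipole. It argued that this should stabilise the reactant and raise the barrier slightly. The forecaster judged that the ether-bearing methylene on C6 would do little to activate the triple bond. It concluded that no strong electronic pairing should lower the barrier.

The two new bonds are the next unknown. The forecaster reasoned that C9 should be the more nucleophilic terminus and that N2 should be the more electrophilic one. It expected the C9-C6 distance at the transition state to be the shorter one and the N2-C5 distance to be longer.

The look of the transition state remains. The forecaster reasoned that a strongly exothermic step should have its transition state on the reactant side. It expected the forming bonds to be still long and the reactants to be only slightly deformed, and it judged the transition state to be early.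

Is there a saddle point for this drawing at all? The calculation locates one with a single imaginary frequency of 457i cm-1.

How high does it lie? Here the level is PBE0-D3(BJ)/def2-TZVP//B3LYP-D3(BJ)/def2-SVP in the gas phase, energies are told in enthalpy and a barrier is measured from the separated molecules, save where something else is named. In the balance of deformation and contact, the 18.0 kcal/mol of electronic energy to distort partner A, the 10.7 kcal/mol of electronic energy to distort partner B and the electronic interaction energy of -19.1 kcal/mol between them add up to the barrier of 9.6 kcal/mol in electronic energy above the separated molecules at B3LYP-D3(BJ)/def2-SVP in the gas phase. Which partner costs the bigger part of that deformation? The electronic distortion energy of partner B at B3LYP-D3(BJ)/def2-SVP in the gas phase, 10.7 kcal/mol, is smaller than that of partner A, 18.0 kcal/mol. And what does the whole step release? The computed answer is a reaction energy of -52.8 kcal/mol at PBE0-D3(BJ)/def2-TZVP//B3LYP-D3(BJ)/def2-SVP in the gas phase, in enthalpy, between the separate, relaxed molecules of the two sides. How firm is a single figure for the height of the barrier? With the saddle point and the minima on both sides kept as optimised at B3LYP-D3(BJ)/def2-SVP, the barrier in enthalpy above the separated molecules in the gas phase comes to 10.4 kcal/mol at B3LYP-D3(BJ)/def2-SVP, 12.3 kcal/mol at M06-2X/6-31G(d), 14.9 kcal/mol at ωB97M-V/def2-TZVP, 13.4 kcal/mol at ωB97X-D/def2-SVP and 13.1 kcal/mol at PBE0-D3(BJ)/def2-TZVP. The blind forecast of 17.0 kcal/mol for the barrier in enthalpy above the separated molecules at PBE0-D3(BJ)/def2-TZVP//B3LYP-D3(BJ)/def2-SVP in the gas phase was 3.9 kcal/mol too high.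

What do the two new bonds measure at the saddle point? The optimised structure has a C9-C6 distance of 2.24 Å at the transition state. The forecast of 2.25 Å for C9-C6 was 0.01 Å too long, which counts as a hit. The second bond comes to an N2-C5 distance of 2.27 Å. The forecast of 2.40 Å for N2-C5 was 0.13 Å too long, which counts as a hit. For scale, the product has a C9-C6 distance of 1.50 Å at the product end of the path and an N2-C5 distance of 1.43 Å.

Distances alone leave open how far the bonding has come, and that needs bond orders. The bond orders are of Wiberg's kind, in the IAO basis and the charges are IAO charges, at B3LYP-D3(BJ)/def2-SVP. Along the path the bonds change in one stage. The saddle point shows a bond order of 0.29 for C9-C6 at the transition state and a bond order of 0.28 for N2-C5. What share of the whole change is that? C9-C6 has made 29% of its change in bond order, and N2-C5 has made 25% of its change in bond order. Set side by side, C9-C6 and N2-C5 are about equally far along at the transition state, with a synchronicity of 0.93 at the transition state. The two forming bonds have made 27% of their change in bond order on average at the transition state. The blind forecast that the transition state would be early holds: the saddle point is early.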